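The question is how the rearrangement `C[C:7](C)([OH:9])[C:2]1(C)O[CH2:8]1>>C[C:7]1(C)[CH2:8]O[C:2]1(C)[OH:9]` runs, bond by bond, and how high its barrier is.

The reactant as drawn contains a three-membered ring of two carbons and one oxygen. One corner of that ring is C2, which also carries a methyl group; another corner is the methylene carbon C8. Next to C2, outside the ring, stands C7, which carries two methyl groups and the hydroxyl oxygen O9. Neither C2 nor C7 bears a hydrogen, while C8 bears two.

The product as drawn contains a four-membered ring of three carbons and one oxygen. There C7 keeps its two methyl groups and is bonded to C8, and C2 keeps its methyl group and carries O9 as a hydroxyl group. The ring oxygen stays bonded to C2 and to C8, and C2 and C7 stay bonded to each other. Comparing the two drawings, two bonds must form, C7-C8 and C2-O9, and two must break, C2-C8 and C7-O9. So O9 passes from C7 to C2, and C8 passes from C2 to C7.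

Three things are open: the place of the transition state, the height of the barrier, and the order of the bond changes. Two conventions apply to what comes next: energies are given in electronic energy at B3LYP-D3(BJ)/def2-SVP in the gas phase, unless something else is named, and a barrier is counted from the minimum at the reactant end of the path, and by bond order is meant the Wiberg bond order in the IAO basis.

Where on the way does the transition state lie? The transition state lies at 47% of the stretch of the path in which the bonds change. How far have the bond changes come there? Judged by how far the bond changes have come at the transition state, 50% on average (under 40% early, over 60% late), the transition state is central; the per cent of the stretch says where it lies on the way, which is another measure. For C7-C8, C2-O9, C2-C8 and C7-O9 the place to look is the saddle point itself: 47% into the stretch of the path in which the bonds change, the electronic energy at B3LYP-D3(BJ)/def2-SVP in the gas phase stands at 91.9 kcal/mol above the minimum at the reactant end of the path; C7-C8 is 2.37 Å long (bond order 0.28), C2-O9 is 1.95 Å long (0.32), C2-C8 is 1.87 Å long (0.35), C7-O9 is 2.13 Å long (0.27).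

Which bonds have come further at that saddle point? At the transition state, C7-C8 is less advanced than C7-O9, and at the transition state, C7-O9 is further along than C2-O9. C2-C8 is further along than C7-C8 at the transition state, and C2-C8 is further along than C2-O9 at the transition state. At the transition state, C2-O9 and C7-C8 are about equally far along.

How high does the saddle point stand? Here the calculation finds a barrier in electronic energy above the minimum at the reactant end of the path at B3LYP-D3(BJ)/def2-SVP in the gas phase that comes to 91.9 kcal/mol. Beside it stands a barrier in electronic energy above the minimum at the reactant end of the path at ωB97M-V/def2-TZVP//B3LYP-D3(BJ)/def2-SVP in the gas phase that comes to 96.6 kcal/mol.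

Do the four bonds change together or one after the other? Along the path C7-C8 lags behind C7-O9, and along the path C2-O9 lags behind C7-O9. Along the path C7-C8 lags behind C2-C8, and along the path C2-O9 lags behind C2-C8. The path has a single stage.

At which point of the path is each bond half changed? For the two bonds that break, C7-O9 is half changed at 33% of the stretch of the path in which the bonds change, and C2-C8 is half changed at 40% of that stretch. For the two that form, C2-O9 is half changed at 57% of that stretch, and C7-C8 is half changed at 58% of that stretch.

Now turn to C2-O9 and C7-C8, the two new bonds. 99% into the stretch of the path in which the bonds change, the electronic energy at B3LYP-D3(BJ)/def2-SVP in the gas phase stands at 36.8 kcal/mol above the minimum at the reactant end of the path; C7-C8 is 2.01 Å long (bond order 0.85), C2-O9 is 1.47 Å long (0.93), C2-C8 is 2.11 Å long (0.03), C7-O9 is 2.34 Å long (0.03). The point at 99% of that stretch is not the path's end: its energy stands 47.4 kcal/mol above the minimum at the product end of the path. For the whole reaction, the calculation gives a reaction energy in electronic energy between the minima at the two ends of the path at B3LYP-D3(BJ)/def2-SVP in the gas phase that comes to -10.6 kcal/mol.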